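`CCOC(=O)[C:5]#[N+:9][S-:1].C[CH:2]=[O:6]`

On one side an ethyl ester group sits on C5, the carbon end of the chain C5, N9, S1, in which N9 carries a formal positive charge and the terminal sulfur S1 a formal negative one. On the other side a methyl group and a hydrogen sit on C2, the carbonyl carbon of acetaldehyde, whose oxygen is O6. The reaction as drawn is `CCOC(=O)[C:5]#[N+:9][S-:1].C[CH:2]=[O:6]>>CCOC(=O)[C:5]1=[N:9][S:1][C@H:2](C)[O:6]1`. The step drawn here, read from left to right, is a 1,3-dipolar cycloaddition of a nitrile sulfide to a carbonyl group. Two bonds form: C5-O6 joins the ester-bearing carbon to the carbonyl oxygen, and S1-C2 joins the sulfur to the carbonyl carbon. C5-N9, drawn as a triple bond in `CCOC(=O)[C:5]#[N+:9][S-:1]`, is drawn as a double bond in the product, and O6-C2 drops to a single bond. New in `CCOC(=O)[C:5]1=[N:9][S:1][C@H:2](C)[O:6]1` is a five-membered ring with both formal charges gone: C5 now bears O6 and the ester group, and C2, a stereocentre as drawn, bears S1, O6, the methyl group and its hydrogen. Electronic energies in the gas phase, barriers from the separated molecules; both levels on geometries from B3LYP-D3(BJ)/def2-SVP. The barrier of this step: 4.0 kcal/mol at B3LYP-D3(BJ)/def2-SVP; 6.2 kcal/mol at ωB97M-V/def2-TZVP; the move, +2.2 kcal/mol. The moves of 52 steps computed alike in its class have the median +3.0 kcal/mol; eight of ten moves range from +2.0 kcal/mol to +4.0 kcal/mol: this step lies inside that span. What carries over to a next step computed alike is the barrier at B3LYP-D3(BJ)/def2-SVP plus the class's median, with an allowance of 1.0 kcal/mol, as an estimate of the barrier at ωB97M-V/def2-TZVP: in the class itself that held for eight of ten or more of the steps. By themselves this step's two barriers differ by 2.2 kcal/mol; the sum with the median, 7.0 kcal/mol, is 0.8 kcal/mol off, within the allowance. This step is not among the 52 steps counted.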